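What does the transition state look like, and how high is the barrier, when these two molecules swap hydrogens directly: `FC(F)[CH2:3][OH:6].C[C:5](C1CCC1)=[O:7]>>FC(F)[CH:3]=[O:6].C[C@H:5](C1CCC1)[OH:7]`?

The forecaster pictured a single motion on seeing these structures, with H3 going from C3 to C5 and H6 going from O6 to O7. As drawn, from left to right, this step is an uncatalysed transfer of two hydrogens from an alcohol to a carbonyl group. Partner A is `[OH:6][CH2:3]C(F)F`, which bears C3, H3, O6 and H6, and partner B is `C[C:5](=[O:7])C1CCC1`, which bears C5 and O7. In the drawing, C3 carries the difluoromethyl group, and C5 carries a methyl group and a four-membered ring. H3-C3 and O6-H6 break, and H3-C5 and H6-O7 form. C3-O6 rises to a double bond, and C5-O7 drops to a single bond.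

The forecaster reasoned that no metal or acid would be there to organise the motion. It reasoned that the partial bonds alone would have to hold the arrangement together. The forecaster argued that the difluoromethyl group beside C3 would make H3 a poor hydride donor, and it thought the aldehyde formed from C3 would suffer from the adjacent fluorines. It judged that the overall exchange would be somewhat uphill. The forecaster reasoned that bringing two molecules together would add an entropic penalty to the electronic cost. The forecaster thought proton motion between the two oxygens would be easy, and it guessed a stretched O6-H6 and a shortened H6-O7. The forecaster expected a central transition state overall.

Now let us go through the calculation. The optimised saddle point has a single imaginary frequency of 1216i cm-1, and the path runs in one stage.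

Begin with the oxygen side, where the calculation has O6-H6 measuring 0.98 Å at the reactant end of the path and O6-H6 measuring 1.30 Å at the transition state. The forecast of 1.15 Å for O6-H6 was 0.15 Å too short.

Now the bond to O7. The computed path has H6-O7 measuring 0.97 Å at the product end of the path and H6-O7 measuring 1.11 Å at the transition state. The forecast of 1.25 Å for H6-O7 was 0.14 Å too long.

On the carbon side, the optimised structure has H3-C3 measuring 1.11 Å at the reactant end of the path and H3-C3 measuring 1.32 Å at the transition state. The new bond at C5 shows H3-C5 measuring 1.11 Å at the product end of the path and H3-C5 measuring 1.37 Å at the transition state.

Lengths tell us where the atoms stand, and a second scale helps with the bonds themselves. Bond orders are Wiberg bond orders in the IAO basis and charges are IAO charges, at B3LYP-D3(BJ)/def2-SVP. O6-H6 stands at 61% of its change in bond order at the transition state, and H6-O7 stands at 61% of its change in bond order. At the transition state, H6-O7 and O6-H6 are about equally far along. Turning to the carbon side, H3-C3 stands at 48% of its change in bond order at the transition state, and H3-C5 stands at 46% of its change in bond order. H3-C3 and H3-C5 are about equally far along at the transition state. The four forming and breaking bonds have made 54% of their change in bond order on average at the transition state, with a synchronicity of 0.91 at the transition state. The blind forecast that the transition state would be central holds: this is a central transition state.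

The two carbon-oxygen bonds belong in this picture as well, with C3-O6 with a bond order of 1.36 at the transition state and C5-O7 with a bond order of 1.24. Between the partners, partner A has given up 0.12 e of charge at the transition state, and partner B has taken up 0.12 e of charge at the transition state.

That leaves the question of cost. Here the level is ωB97M-V/def2-TZVP//B3LYP-D3(BJ)/def2-SVP in the gas phase, energies are told in free energy (harmonic, 1 atm) and a barrier is measured from the separated molecules, save where something else is named. Bending both molecules into this shape comes at a price, and the electronic distortion energy of partner B at B3LYP-D3(BJ)/def2-SVP in the gas phase, 17.0 kcal/mol, is smaller than that of partner A, 62.8 kcal/mol. Once distorted, the partners meet with an electronic interaction energy of -57.3 kcal/mol between the two distorted partners at the transition state at B3LYP-D3(BJ)/def2-SVP in the gas phase. For the whole step the calculation gives a reaction energy of 12.5 kcal/mol in free energy (harmonic, 1 atm) between the separate, relaxed molecules of the two sides at ωB97M-V/def2-TZVP//B3LYP-D3(BJ)/def2-SVP in the gas phase. The climb to the saddle point starts from a barrier of 22.6 kcal/mol in electronic energy above the separated molecules at B3LYP-D3(BJ)/def2-SVP in the gas phase. The answer to your question about height is a barrier of 43.2 kcal/mol in free energy (harmonic, 1 atm) above the separated molecules at ωB97M-V/def2-TZVP//B3LYP-D3(BJ)/def2-SVP in the gas phase. The blind forecast of 47.0 kcal/mol for the barrier in free energy (harmonic, 1 atm) above the separated molecules at ωB97M-V/def2-TZVP//B3LYP-D3(BJ)/def2-SVP in the gas phase was 3.8 kcal/mol too high.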